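`O=[CH:4][N:8](O)[CH2:6][CH3:3]`

Four atoms carry the whole step: C3, C4, N8 and C6 form a ring of four atoms at the transition state. In the reactant `O=[CH:4][N:8](O)[CH2:6][CH3:3]` the nitrogen N8 holds the formyl carbon C4 and the methylene carbon C6, and C6 holds C3. Between reactant and products C3-C4 forms, C6-C3 breaks and N8-C4 breaks. C6-N8 rises to a double bond. The products are `C=NO` and `CC=O`.

What is changed? In the hydrogen member C3 is a methyl carbon. In the methyl member, `C[CH2:3][CH2:6][N:8](O)[CH:4]=O`, one hydrogen on C3 is replaced by a methyl group, and the aldehyde formed is `CCC=O`. The new group sits directly on an atom that gives up one bond and takes on another.

How high is the barrier, and what does the extra group do to it? For the energies, the level is B3LYP-D3/TZVP in the gas phase and the energies are given in electronic energy, unless something else is named; a barrier is counted from the reactant as the data set optimised it on its own. The energies are the RGD1 data set's own, at B3LYP-D3/TZVP; the set assigned each saddle point to its reaction with a trained classifier and reports no path followed from any of them at a DFT level; bond orders and charges are ours, at B3LYP-D3(BJ)/def2-SVP on the data set's geometries. In the calculation, going from the hydrogen member to the methyl member raises the barrier in electronic energy at B3LYP-D3/TZVP in the gas phase (above the reactant as the data set optimised it on its own) by 1.1 kcal/mol, from 94.5 kcal/mol to 95.6 kcal/mol.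

Which of the two bonds at C3 has changed further at the saddle point? A word on the measures: the bond orders are of Wiberg's kind, in the IAO basis and the charges are IAO charges, at B3LYP-D3(BJ)/def2-SVP on the data set's geometries. For the parent, at the transition state of the hydrogen member, C6-C3 is further along than C3-C4. With the methyl group on C3, at the transition state of the methyl member, C6-C3 is further along than C3-C4.

Where does the saddle point stand between the two sides? By the computed bond orders, the transition state is central in both members.

What charge sits on the carbon that changes hands? Here the two members part: the charge on C3 at the transition state of the hydrogen member, -0.52 e, is more negative than that at the transition state of the methyl member, -0.35 e.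

And the other reacting atoms, and the shares of change of the three bonds? Set side by side, the two members are about the same in the share of its change in bond order that C3-C4 has made, the share of its change in bond order that C6-C3 has made, the share of its change in bond order that N8-C4 has made, the charge on C6, the charge on N8 and the charge on C4, all at the transition state.

What energy separates the products from the reactant? For the two product pairs, the reaction energy in electronic energy at B3LYP-D3/TZVP in the gas phase (between the molecules of the two sides, each as the data set optimised it on its own) for the hydrogen member, 24.0 kcal/mol, and that for the methyl member, 24.3 kcal/mol, are about the same.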